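`COC(=O)[CH:3]=[N+:7]=[N-:6].COC[C:1]#[C:2]C>>COC[C:1]1=[C:2](C)[N:6]=[N:7][C@@H:3]1C(=O)OC`

`COC(=O)[CH:3]=[N+:7]=[N-:6].CC[C:1]#[C:2]C>>CC[C:1]1=[C:2](C)[N:6]=[N:7][C@H:3]1C(=O)OC`

One class holds both reactions shown: taken from left to right as drawn, either one is a 1,3-dipolar cycloaddition of a diazo compound to an alkyne.

The single change between the two structures is the group on C1: the methoxymethyl member carries a methoxymethyl group there, the ethyl member an ethyl group. On the left-hand side of each reaction stand two separate molecules. One is the diazo compound, the same in both members, in which C3 bears a hydrogen and a methyl ester group and is doubly bonded to N7, and N7 is doubly bonded to the terminal N6, with a formal positive charge on N7 and a formal negative charge on N6. The other is an alkyne with a triple bond C1-C2, a methyl group on C2 and the changed group on C1. On the right-hand side of each reaction stands one molecule, a neutral five-membered ring of C1, C2, N6, N7 and C3. It has two bonds that the left-hand side lacks: C3-C1 forms, and N6-C2 forms. C1-C2 drops to a double bond and C3-N7 drops to a single bond; no bond between labelled atoms is gone entirely. The changed group stands directly on C1 on both sides, on an atom whose bonds change: an alkyne carbon on the left-hand side, a ring carbon bonded to C3 on the right-hand side.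

The four reaction energies are electronic energies, computed for the gas phase; a difference of 1.0 kcal/mol or less is too close to call; above that, the lower reaction energy is the more negative or less positive one; at neither level is a structure relaxed again: reactants and products stand as optimised at B3LYP-D3(BJ)/def2-SVP; a reaction energy is, for both members, the difference between the separate, relaxed molecules of the two sides, left-hand side subtracted from right-hand side. Taken at B3LYP-D3(BJ)/def2-SVP, the reaction energy is -47.2 kcal/mol in the methoxymethyl member's case and -45.3 kcal/mol in the ethyl member's; the two differ by 1.9 kcal/mol, with the methoxymethyl member the lower. At ωB97M-V/def2-TZVP the reaction energy of the methoxymethyl member is -50.2 kcal/mol and that of the ethyl member -48.3 kcal/mol, so that the methoxymethyl member lies 1.9 kcal/mol lower. The ethyl member's reaction energy less the methoxymethyl member's equals the energy of an exchange on paper, in which the ethyl member's reaction runs forwards and the methoxymethyl member's backwards. The step from B3LYP-D3(BJ)/def2-SVP to ωB97M-V/def2-TZVP changes the reaction energy of the methoxymethyl member by -3.0 kcal/mol and that of the ethyl member by -3.0 kcal/mol: the difference stays at +1.9 kcal/mol, the same to the tenth. In this class, where 566 pairs of 491 reactions are counted, signs aside, the median is 2.5 kcal/mol for a reaction energy's shift and 0.5 kcal/mol for a difference's change, and 1.4 kcal/mol bounds the change in eight pairs out of ten; ranking is possible at B3LYP-D3(BJ)/def2-SVP for 448 pairs: at ωB97M-V/def2-TZVP the ranking comes out the same in 405, opposite in 11, too close to call in 32; this pair was itself counted for the class. For one more pair from the class, carry the difference at B3LYP-D3(BJ)/def2-SVP over unchanged; eight times out of ten the difference at ωB97M-V/def2-TZVP lies within 1.4 kcal/mol of that; in 405 of the 448 ranked pairs the lower member stays the same; one reaction energy alone shifts by 2.5 kcal/mol in the median, at least double the 0.5 kcal/mol of a difference; whether either level is right in itself, these counts do not say. In this pair the difference is the same to the tenth at both settings, within the rule's 1.4 kcal/mol; at B3LYP-D3(BJ)/def2-SVP as at ωB97M-V/def2-TZVP, the lower reaction energy belongs to the methoxymethyl member.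

How often such an estimate holds was counted on some computed cases of the class; for further cases it may hold less often.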